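The bonds to be made and broken are named by the labels on the atoms of `C[c:5]1o[c:2](O)[cH:8][c:1]1C>>C[C@@:5]12O[C@:2]1(O)[CH:8]=[C:1]2C`. What changes in this step is this: a carbon-carbon bond forms, an aromatic carbon-carbon bond becomes a double bond, two aromatic carbon-carbon bonds become single bonds and two aromatic carbon-oxygen bonds become single bonds; the class of this step holds steps that start from one molecule, taken from a public data set and computed anew, that share one pattern of such changes with it. The sorting looks at the changing bonds and at which of them share an atom, at nothing beyond in the molecule; the members hold up to 10 non-hydrogen atoms. The reactant is a furan, a five-membered aromatic ring of one oxygen and four carbons, which run C2, C8, C1 and C5 round the ring from the oxygen. The two carbons flanking the oxygen each carry a substituent: C2 bears a hydroxy group and C5 a methyl group. Of the other two ring carbons, C8 bears a hydrogen and C1 a second methyl group. In the drawn reactant, C2 and C5 are linked through the oxygen and have no direct bond, C2-C8 and C5-C1 are the two ring double bonds, and C1-C8 is the single bond between them. The one bond to be made is C2-C5, and no bond has to be broken outright. C2-C8 drops to a single bond, C5-C1 drops to a single bond, and C1-C8 rises to a double bond. The product has two rings sharing the new C2-C5 edge: a three-membered ring closed by the oxygen and a four-membered ring closed by C8 and C1. C2 now bears the hydroxy group, the oxygen, C5 and C8; C5 bears the methyl group, the oxygen, C2 and C1. In this class one molecule passes through the saddle point; its barriers here are measured from the minimum at the reactant end of the path, at B3LYP-D3(BJ)/def2-SVP, on that level's own geometries and harmonic frequencies, the gas ideal at 1 atm, 298.15 K. To the electronic barrier are added the changes in zero-point energy and thermal enthalpy and the entropy term, which is minus the temperature times the change in entropy. In electronic energy the barrier is 91.3 kcal/mol, in free energy 88.0 kcal/mol: this step's correction comes to -3.3 kcal/mol. -0.3 kcal/mol is the entropy term by itself: translation and nearly all rotation of the single molecule carry through to the saddle point unchanged. Among 57 steps of this class the correction runs from -3.5 kcal/mol to -1.8 kcal/mol in four cases of five, with -2.7 kcal/mol as its median; the step told here lies inside that range. The rule to carry over: electronic barrier less 2.7 kcal/mol gives the barrier in free energy, within 0.9 kcal/mol for at least four in five counted steps. Checked on this step itself: 88.6 kcal/mol from the rule, 88.0 kcal/mol from the calculation, a distance of 0.6 kcal/mol, inside the margin.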